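At the reactant end of the path, before any bond has started to change, the reaction stands as drawn: `O=[c:2]1[o:1][n:7][c:6](-[c:8]2ccc(-c3cccnc3)nc2)[o:9]1>>O=[C:2]=[O:1].c1cncc(-c2cc[c:8]([N:7]=[C:6]=[O:9])cn2)c1`. As drawn, from left to right, this step is a loss of carbon dioxide from a dioxazolone to an isocyanate (the Lossen type).

What does the reactant hold at this point? Its ring has five atoms: going round, C2, O1, N7, C6 and O9. C2 is bonded to both ring oxygens, O1 and O9, and carries a carbonyl oxygen outside the ring. O1 is bonded to N7, N7 to C6, and C6 to O9, which closes the ring.

Which groups sit on these atoms? O1, N7 and O9 carry no substituent, and the carbonyl oxygen is the one group on C2. C6 bears a pyridine ring, joined through its carbon C8. The two ring neighbours of C8 are carbons that each carry a hydrogen, and one of these is bonded to the ring nitrogen. That nitrogen has as its other neighbour the ring carbon three bonds round from C8. This carbon carries a second pyridine ring, attached through a carbon that stands one atom away from the nitrogen of that second ring.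

Which bonds have to change? The pyridine ring passes from one atom to its neighbour: C8-C6 breaks and C8-N7 forms as a new bond. The five-membered ring opens in two places: N7-O1 breaks and C2-O9 breaks. That makes one bond formed and three broken, all in the same step.

What becomes of the pieces of the opened ring? C2 departs with O1 and its carbonyl oxygen, and O1-C2 rises to a double bond, so this fragment is carbon dioxide. N7, C6 and O9 stay joined as a chain, and C6-O9 rises to a double bond. With N7 now bonded to C8, that chain is the isocyanate group on the pyridine ring. The second pyridine ring and the link between the two rings are the same on both sides of the reaction as drawn.

Where on the path from this reactant to these two products does the saddle point lie?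

A bond's progress is the share made of its change in Wiberg bond order from end to end of the path; the energies, electronic, in the gas phase, at B3LYP-D3(BJ)/def2-SVP, count from the minimum at the reactant end of the path. This step's barrier is 41.7 kcal/mol and its reaction energy -46.6 kcal/mol. The saddle point in numbers: C8-N7 2.15 Å (bond order 0.16), C8-C6 1.52 Å (bond order 0.86), N7-O1 1.92 Å (bond order 0.35) and C2-O9 2.14 Å (bond order 0.19). At the saddle point the four forming and breaking bonds have come 45% of their way on the mean; its class, 65 steps computed alike, has a median of 45%, with eight of ten from 44% to 46%: this step lies at that median. Up to a reaction energy of -46.0 kcal/mol, their median, these steps make up the more downhill half, with saddle points at a median of 45%; the other half at 46%: within a point of each other: in this class the two halves do not part; this step is of the more downhill half. Over 87 classes computed alike the classes' saddle points lie at a median of 27% in the most downhill third of the classes, by their median reaction energies (-107.9 kcal/mol to -31.5 kcal/mol), of 39% in the middle third and of 51% in the third at the uphill end (-9.5 kcal/mol to +39.7 kcal/mol); this step's class, at -46.0 kcal/mol, stands in the first third; for related steps textbooks know this direction, the more downhill the earlier the saddle point, as the Hammond postulate. Eight of ten or more of the steps of this step's class keep within one point of its median; allow for as much on a next step of the class.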